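`C[B:6](C)[C@@H:8]1[CH:2]=[CH:3][CH:7]=[C:5]1c1ccccc1>>C[B:6](C)[C@H:2]1[CH:8]=[C:5](c2ccccc2)[CH:7]=[CH:3]1`

`C[B:6](C)[C@H:8]1[CH:2]=[CH:3][CH:7]=[C:5]1C1CC1>>C[B:6](C)[C@@H:2]1[CH:8]=[C:5](C2CC2)[CH:7]=[CH:3]1`

Each of the two reactions drawn here, read from left to right, is a [1,5]-sigmatropic shift of a boryl group around a cyclopentadiene ring.

Same in both: a five-membered carbon ring with two double bonds, and a dimethylboryl group on the one saturated ring carbon. The labels run alike in the phenyl member and the cyclopropyl member. C8 is that saturated carbon, carrying one hydrogen and B6, and C2-C3 and C7-C5 are the drawn double bonds. B6-C2 forms and B6-C8 breaks, which moves boron from C8 to its ring neighbour C2. Around the ring, C8-C5 and C3-C7 each rise to a double bond, while C2-C3 and C7-C5 each drop to a single bond.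

The one changed group hangs on C5: a phenyl ring in the phenyl member, a cyclopropyl ring in the cyclopropyl member. C5 is bonded directly to C8, the atom that gives up boron, and it has no bond to C2, the atom that takes boron up. So the group sits next to a carbon losing a bond to boron, and its own bond to C5 stays intact. Each product is again a cyclopentadiene, now with B6 and one hydrogen on C2, and with the group still on C5.

The two barriers have one kind of zero: the reactant at its lowest located minimum; the geometries come from B3LYP-D3(BJ)/def2-SVP for both kinds of energy, the harmonic frequencies from the same level; which barrier is the lower is said only for gaps over 1.0 kcal/mol; every barrier below is computed at B3LYP-D3(BJ)/def2-SVP in the gas phase; a free energy here means 298.15 K and an ideal gas at 1 atm for every molecule.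

The phenyl member comes to a barrier of 4.6 kcal/mol in electronic energy, the cyclopropyl member to one of 3.6 kcal/mol: the two lie 1.0 kcal/mol apart, too close to call.

The barriers in free energy are 5.3 kcal/mol for the phenyl member and 4.2 kcal/mol for the cyclopropyl member: the cyclopropyl member has the lower one, by 1.1 kcal/mol.

Going from electronic energy to free energy, the barrier of the phenyl member moves by +0.7 kcal/mol, that of the cyclopropyl member by +0.6 kcal/mol; with its sign, as the cyclopropyl member's barrier less the phenyl member's, the gap reads -1.0 kcal/mol and then -1.1 kcal/mol: a move of 0.1 kcal/mol.

With 71 pairs of 53 reactions of this class counted, the same change of the kind of energy moves a barrier by 0.6 kcal/mol in the median and a pair's gap by 0.3 kcal/mol, sizes without sign; eight of ten gaps move by 0.7 kcal/mol or less; 45 of the pairs have a gap that is called in electronic energy: in free energy the order is kept in 36 of these, turned round in none and too close to call in 9; this pair is one of those counted.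

For a further pair of this class, carry the gap over from electronic energy to free energy unchanged and allow 0.7 kcal/mol, which covers eight cases of ten; a single barrier is another matter: its median move, 0.6 kcal/mol, is at least twice the gap's, 0.3 kcal/mol; none of these numbers says how accurate the harmonic treatment is.

Here the gap moves by 0.1 kcal/mol and so lies within the 0.7 kcal/mol that eight of ten keep; and an order that cannot be called in electronic energy is called in free energy: the lower barrier is the cyclopropyl member's.

How often such an estimate holds was counted on some computed cases of the class; for further cases it may hold less often.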